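The forecaster could see the drawn structures and the list of bonds that change, and it could see no number from the calculation. The step as drawn is `O[C:4](O)(O)[C:7](O)(O)[CH2:1][OH:5]>>O[C:4](O)(O)[CH2:1][C:7](O)(O)[OH:5]`. In the reactant, C7 carries two hydroxyl groups and sits between C4 and C1. C4 carries three hydroxyl groups, and C1 is a methylene carbon bearing the hydroxyl oxygen O5. In the product, C1 is a methylene carbon between C4 and C7, and both of those carbons carry three hydroxyl groups. So C4-C7 breaks and C4-C1 forms, while C1-O5 breaks and C7-O5 forms. C7 and C1 stay joined throughout. Nothing is lost or gained, so reactant and product are isomers, and the change amounts to C4 and O5 trading places across the same pair of carbons.

The forecaster expected the product to be only slightly more stable, because the two oxygen-rich carbons would no longer be bonded directly. It reasoned that so small a driving force should put the transition state in a central position, midway between reactant and product. The forecaster thought the oxygen would be the easier of the two groups to move. It reasoned that O5 could bridge C1 and C7 through a lone pair. It reasoned that C4 would have to bridge with a single sigma bond, and that it would have no lone pair to help. The forecaster concluded that C4-C1 should be somewhat longer than C4-C7 at the transition state. The forecaster argued that the barrier should come from four bonds reorganising with no leaving group or catalyst to help. It reasoned that the hydroxyl-rich carbons should soften this to a limited degree. The forecaster inferred its figure for the barrier from that.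

Now to the optimised structure at the top of the path. It is a true saddle point, with a single imaginary frequency of 765i cm-1, and the reacting atoms form a ring of four atoms. How far has the carbon moved by this point? For the migrating carbon the calculation has C4-C7 measuring 1.57 Å at the reactant end of the path, then C4-C7 measuring 2.45 Å at the transition state. The forecast of 2.05 Å for C4-C7 was 0.40 Å too short. The new partner of that carbon appears as C4-C1 measuring 2.19 Å. The forecast of 2.15 Å for C4-C1 was 0.04 Å too short, which counts as a hit. Turning to the oxygen, the structures give C1-O5 measuring 1.40 Å at the reactant end of the path, then C1-O5 measuring 1.82 Å at the transition state. Its new contact stands at C7-O5 measuring 2.17 Å. The finished bonds appear as C4-C1 measuring 1.53 Å at the product end of the path and C7-O5 measuring 1.39 Å.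

Lengths alone leave open how much bonding survives at the top, so bond orders and charges are the next thing to read. Here the charges are IAO charges and the bond orders are of Wiberg's kind, in the IAO basis, at B3LYP-D3(BJ)/def2-SVP. Among the forming pair, the bond order of C4-C1 at the transition state, 0.33, is larger than that of C7-O5, 0.19. Among the breaking pair, the bond order of C4-C7 at the transition state, 0.12, is smaller than that of C1-O5, 0.46. How far has each bond come? C4-C7 has made 87% of its change in bond order at the transition state, and C1-O5 has made 55% of its change in bond order. On the forming side, C4-C1 has made 34% of its change in bond order, and C7-O5 has made 16% of its change in bond order. On average the four forming and breaking bonds stand at 48% of their change in bond order, with a synchronicity of 0.68 at the transition state. The blind forecast that the transition state would be central holds: the transition state is central. The path has a single stage, and along the path C4-C7 changes before C4-C1.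

The motion across the barrier top is carried mainly by two of the bonds: C1-O5 makes up 47% of the stretching of the four forming and breaking bonds in the imaginary mode, and C4-C1 makes up 41% of the stretching of the four forming and breaking bonds in the imaginary mode. As for the charges, the carbon that receives the oxygen shows C7 with a charge of 0.37 e at the reactant end of the path, then C7 with a charge of 0.56 e at the transition state. The oxygen itself shows O5 with a charge of -0.53 e at the reactant end of the path, then O5 with a charge of -0.69 e at the transition state.

What remains is the energy. Unless something else is named, an energy here is an electronic energy at ωB97M-V/def2-TZVP on geometries from B3LYP-D3(BJ)/def2-SVP in the gas phase, and a barrier is counted from the minimum at the reactant end of the path. The step comes with a reaction energy of -20.0 kcal/mol in electronic energy between the minima at the two ends of the path at ωB97M-V/def2-TZVP//B3LYP-D3(BJ)/def2-SVP in the gas phase. At this level, the product lies further below the reactant than the forecaster expected. The climb comes out as a 98.0 kcal/mol barrier in electronic energy above the minimum at the reactant end of the path at ωB97M-V/def2-TZVP//B3LYP-D3(BJ)/def2-SVP in the gas phase. The blind forecast of 52.0 kcal/mol for the barrier in electronic energy above the minimum at the reactant end of the path at ωB97M-V/def2-TZVP//B3LYP-D3(BJ)/def2-SVP in the gas phase was 46.0 kcal/mol too low.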